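`[CH:6]#[N+:8][CH2-:3].C[Si](C)(C)C[C:4]#[CH:5]>>C[Si](C)(C)C[C:4]1=[CH:5][CH2:3][N:8]=[CH:6]1`

`[CH:6]#[N+:8][CH2-:3].COC[C:4]#[CH:5]>>COC[C:4]1=[CH:5][CH2:3][N:8]=[CH:6]1`

The two reactions drawn here belong to one class: read from left to right, each is a 1,3-dipolar cycloaddition of a nitrile ylide to an alkyne.

The single change between the two structures is the group on C4 of the alkyne: the (trimethylsilyl)methyl member bears a (trimethylsilyl)methyl group there, the methoxymethyl member a methoxymethyl group. Everything else in the two drawings is identical. In both members the partner of the alkyne is the same nitrile ylide, with a positive formal charge on N8, a negative formal charge on the methylene carbon C3, and a hydrogen on C6, which is joined to N8 by a triple bond. The alkyne is terminal: C5 carries a hydrogen. Two bonds form in both members: C6-C4 joins the ylide's hydrogen-bearing carbon to the substituted alkyne carbon, and C3-C5 joins its methylene end to the terminal alkyne carbon. C4-C5 drops from a triple to a double bond, the ylide's carbon-nitrogen triple bond is drawn as a double bond in the product, and no bond breaks as drawn. The varied group thus stands directly on C4, an atom that gains a bond. Each product is a five-membered ring of four carbons and one nitrogen, with one carbon-carbon double bond, one carbon-nitrogen double bond and one methylene carbon. The varied group remains on C4, now a ring atom.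

Either member's barrier starts from the separated molecules; electronic energy and the level B3LYP-D3(BJ)/def2-SVP apply to every barrier here; each structure is the one optimised in the gas phase, with the solvent model added by a single-point calculation; no lower barrier is named where the two lie within 1.0 kcal/mol.

The (trimethylsilyl)methyl member's barrier stands at 7.8 kcal/mol and the methoxymethyl member's at 4.7 kcal/mol in the gas phase: the methoxymethyl member has the lower barrier, by 3.1 kcal/mol.

In a conductor-like polarizable continuum model of acetonitrile one finds a barrier of 10.4 kcal/mol for the (trimethylsilyl)methyl member and of 6.6 kcal/mol for the methoxymethyl member, a gap of 3.8 kcal/mol with the methoxymethyl member as the lower.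

The change from the gas phase to the conductor-like model of acetonitrile moves the (trimethylsilyl)methyl member's barrier by +2.6 kcal/mol and the methoxymethyl member's by +1.9 kcal/mol; the gap between the two, counted as the methoxymethyl member's barrier less the (trimethylsilyl)methyl member's, changes from -3.1 kcal/mol to -3.8 kcal/mol, by 0.7 kcal/mol.

Over 242 counted pairs, made of 245 reactions of this class, the median size of a barrier's move is 1.8 kcal/mol, that of a gap's move 0.4 kcal/mol; 0.8 kcal/mol or less is the move of eight gaps in ten; of the 167 pairs with a called gap in the gas phase the order is the same in the conductor-like model of acetonitrile for 154, the other way round for none and too close to call for 13; this pair is among those counted.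

For a further pair of this class, the gap in the conductor-like model of acetonitrile is usually found within 0.8 kcal/mol of the gap in the gas phase; against a gap's 0.4 kcal/mol, a barrier's own median move is 1.8 kcal/mol: twice as much or more; these numbers leave aside how near the continuum model comes to the truth.

For this pair the gap's move is 0.7 kcal/mol: within the 0.8 kcal/mol that covers eight cases of ten; and the order stands: the lower barrier is the methoxymethyl member's in the gas phase and in the conductor-like model of acetonitrile.

How often such an estimate holds was counted on some computed cases of the class; for further cases it may hold less often.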